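Study note, so I can find this one again: `C([C@](C)(C=C)OC[C:3]#[CH:9])CC=C(C)C.C1CCCCC1[N:1]=[N+:4]=[N-:8]>>[c:3]1(CO[C@@](C)(C=C)CCC=C(C)C)[cH:9][n:8][n:4][n:1]1C1CCCCC1`.

Looking at this pair, the forecaster thought that the azide would have to bend strongly and that the alkyne would have to bend away from linearity. The forecaster was given the drawings, the bonds that change, the method and the questions, and no number. It reasoned that this distortion would be the main cost of the barrier. The forecaster thought the unactivated propargylic ether would offer little orbital help. The oxygen substituent was expected to withdraw only mildly through the methylene group. The secondary cyclohexyl group should sit close to the propargylic methylene at the saddle point and add a small penalty. From these points the forecaster inferred a figure for the barrier.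

For the lengths, the forecaster reasoned that the groups on N1 and C3 would hold back the approach of those two atoms. It expected the unencumbered terminal carbon C9 to move in closer to the exposed terminal nitrogen N8. The forecaster concluded that C9-N8 would be the shorter of the two forming bonds and that C3-N1 would be somewhat longer.

Now back to the drawing itself. C9 is the alkyne carbon that bears the hydrogen, and C3 is the alkyne carbon joined to the methylene of the ether. N1 bears the cyclohexyl ring and N8 is the terminal nitrogen of the azide, with N4 between them. C9-N8 forms and C3-N1 forms. The product holds a five-membered triazole ring.

The reaction is a cycloaddition of an azide to a terminal alkyne that gives the 1,5-triazole.

Now the calculation.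

Coordinates and energies were obtained with OrbMol v2, which is a neural network potential. The potential was fitted to ωB97M-V/def2-TZVPD. A small network trained on like steps at the potential's target DFT level corrected geometries and energies alike.

The zero is the complex of both partners, in gas-phase electronic energy.

The two partners face a 23.3 kcal/mol barrier. The blind forecast of 24.0 kcal/mol for the barrier ended up 0.7 kcal/mol too high. Across the whole step the energy balance comes to a -71.3 kcal/mol reaction energy, between the minima at either end. The start is one located arrangement of the partners, in one conformer, which need not be the lowest.

Next comes the saddle-point geometry. On how far the bonds have changed, Wiberg bond orders and charges are those of GFN2-xTB. The two new bonds show a C9-N8 bond order of 0.31 at the saddle and a C3-N1 bond order of 0.25. The alkyne and azide units carry a C9-C3 bond order of 2.57, an N1-N4 bond order of 1.49 and an N4-N8 bond order of 2.04. Between the partners, the substrate has given up electron density at the saddle point, and the cyclohexyl azide has taken up electron density at the transition state.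

For scale, the product has a C9-N8 length of 1.35 Å at the product end and C3-N1 measuring 1.36 Å at the path's product end. The computed structure has C9-N8 measuring 2.09 Å at the saddle. The forecast of 2.10 Å for C9-N8 proved 0.01 Å too long. For the other new bond the geometry shows C3-N1 of length 2.18 Å at the transition state. The guess of 2.18 Å for C3-N1 came out right to the printed digit.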